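Notes for later, straight from the drawing: in `C=[C:6]1[O:9][C:3](=O)[C@:2]1(C)c1ccncc1`, C2 carries a methyl group and a pyridine ring joined through the carbon opposite the ring nitrogen, C3 carries a carbonyl oxygen, and C6 carries an exocyclic methylene. With labels on the reacting atoms, the step is `C=[C:6]1[O:9][C:3](=O)[C@:2]1(C)c1ccncc1>>C=[C:6]=[O:9].C[C:2](c1ccncc1)=[C:3]=O`. The step drawn here, read from left to right, is a [2+2] cycloreversion of a 4-alkylidene beta-lactone to two ketenes. The left side is one molecule with a four-membered ring that holds one oxygen. Its ring bonds are C2-C3, C3-O9, O9-C6 and C2-C6, and C2 is its stereocentre. Two of those bonds break, on opposite sides of the ring: C2-C6 and C3-O9. Each ring atom pair that stays joined belongs to a different product, and O9 stays with C6. The right side is two molecules. One is `C=[C:6]=[O:9]`, the ketene built from the exocyclic methylene, C6 and the former ring oxygen O9; in it, O9-C6 rises to a double bond. The other is `C[C:2](c1ccncc1)=[C:3]=O`, the ketene that holds C2, C3 and the carbonyl oxygen, with the methyl group and the pyridine ring on C2; in it, C2-C3 rises to a double bond. C2 is no stereocentre on this side. Neither product contains a bond between two atoms that were unbonded on the left. The class is one in which one molecule becomes two; the level is B3LYP-D3(BJ)/def2-SVP in the gas phase, for geometries and harmonic frequencies too; each reaction energy is the difference between the separate, relaxed molecules of the two sides: what the product side has, less what the reactant side has; 298.15 K, every species an ideal gas at 1 atm. A correction of -16.9 kcal/mol leads from this step's reaction energy of 24.8 kcal/mol in electronic energy to 7.9 kcal/mol in free energy. -13.7 kcal/mol is the entropy term by itself: splitting one molecule into two trades vibration for translation and rotation; beside the entropy term stands -3.2 kcal/mol of zero-point energy and thermal enthalpy. For the 8,144 computed steps of whatever class in which one molecule becomes two, the largest with 24 non-hydrogen atoms, around a median of -15.1 kcal/mol, four in five of the corrections lie from -17.1 kcal/mol to -13.3 kcal/mol; so a step of no known class is estimated by its electronic reaction energy less 15.1 kcal/mol, with 2.0 kcal/mol as the margin. The margin is too narrow for some kinds of splitting, though, which take off about 18 kcal/mol. Narrowed to this class (54 counted steps) the median correction is -17.2 kcal/mol and four in five fall between -17.7 kcal/mol and -16.9 kcal/mol; this step's own correction lies at the upper end of that range. Knowing the class sharpens the estimate: take 17.2 kcal/mol off the electronic reaction energy of a further step to reach the one in free energy, margin 0.5 kcal/mol, as far as that range reaches from the median; neither margin says how accurate a reaction energy is at this level: each measures the spread of the correction. On this step, by the count of molecules alone, 24.8 kcal/mol less 15.1 kcal/mol gives 9.7 kcal/mol, 1.8 kcal/mol from the computed 7.9 kcal/mol: inside the count's margin of 2.0 kcal/mol. The class's rule, worked likewise: 24.8 kcal/mol less 17.2 kcal/mol gives 7.6 kcal/mol, 0.3 kcal/mol from the computed 7.9 kcal/mol, inside the class's margin of 0.5 kcal/mol; here the class's rule comes nearer.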